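`C/[CH:2]=[CH:1]\N.[H]/[N:8]=[N:7]\[OH:4]`

The bonds of this step change inside a ring of five atoms at the saddle point: C1, C2, H4, O4 and N7. The partners are `C/[CH:2]=[CH:1]\N` and `[H]/[N:8]=[N:7]\[OH:4]`, and the product is `[H]/[N:8]=[N+:7](\[O-:4])[C@@H:1](N)[CH2:2]C`.

What has to happen around that ring? N7 carries the hydroxyl group O4-H4 on one side and is doubly bonded to N8 on the other. C1 is the alkene carbon with the amino group, and C2 is the alkene carbon with the methyl group. C1-N7 forms and C2-H4 forms, while O4-H4 breaks. C1-C2 drops to a single bond. In the product N7 bears a formal positive charge and O4 a formal negative one, and C1 has become a stereocentre.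

Where were the structures found? The saddle point and the minima on both sides of it were optimised at B3LYP-D3(BJ)/def2-SVP in the gas phase, and every other level enters as a single point on those geometries.

How high is the climb at the level of the geometries? A convention comes before the number: energies are given in electronic energy at B3LYP-D3(BJ)/def2-SVP in the gas phase, unless something else is named, and a barrier is counted from the separated molecules. The calculation then gives a barrier of 7.5 kcal/mol in electronic energy above the separated molecules at B3LYP-D3(BJ)/def2-SVP in the gas phase.

What does the dispersion term contribute to that value? According to the calculation, at B3LYP-D3(BJ)/def2-SVP, in electronic energy, the D3(BJ) dispersion term lowers the barrier, counted from the separated molecules, by 4.0 kcal/mol. With the term left out, the same functional and basis set give a barrier of 11.4 kcal/mol in electronic energy above the separated molecules at B3LYP/def2-SVP//B3LYP-D3(BJ)/def2-SVP in the gas phase.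

What comes out of the next functional, now paired with another basis set? The single points give a barrier of 17.6 kcal/mol in electronic energy above the separated molecules at M06-2X/def2-TZVP//B3LYP-D3(BJ)/def2-SVP in the gas phase. Set against the starting value, going from B3LYP-D3(BJ)/def2-SVP to M06-2X/def2-TZVP//B3LYP-D3(BJ)/def2-SVP, in electronic energy in the gas phase, raises the barrier, counted from the separated molecules, by 10.2 kcal/mol.

And the third functional, with that same basis set? Here the single points give a barrier of 16.4 kcal/mol in electronic energy above the separated molecules at ωB97M-V/def2-TZVP//B3LYP-D3(BJ)/def2-SVP in the gas phase. Set against the starting value, going from B3LYP-D3(BJ)/def2-SVP to ωB97M-V/def2-TZVP//B3LYP-D3(BJ)/def2-SVP, in electronic energy in the gas phase, raises the barrier, counted from the separated molecules, by 8.9 kcal/mol.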